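In `CC[C:1](=[C:4]=[O:10])[C:5](C)=[O:6].[CH2:9]=[O:7]>>CC[C:1]1=[C:5](C)[O:6][CH2:9][O:7][C:4]1=[O:10]` the bonds to be made are O6-C9 and C4-O7, and the drawing has no bond that is lost outright. As drawn, from left to right, this step is a [4+2] cycloaddition of an alpha-oxoketene with a carbonyl compound to a 1,3-dioxin-4-one. One molecule, `CC[C:1](=[C:4]=[O:10])[C:5](C)=[O:6]`, is a ketene: C4 carries two double bonds, one to C1 and one to O10. C1 also bears an ethyl group and the ketone carbon C5, and C5 bears a methyl group and a double bond to O6. The other molecule, `[CH2:9]=[O:7]`, is formaldehyde, in which C9 is a methylene end with a double bond to O7. The ketone oxygen O6 is the atom that takes up C9, and the formaldehyde oxygen O7 is the atom that takes up the ketene carbon C4. C9-O7 drops to a single bond, O6-C5 drops to a single bond, and C1-C4 drops to a single bond, while C5-C1 rises to a double bond. The product, `CC[C:1]1=[C:5](C)[O:6][CH2:9][O:7][C:4]1=[O:10]`, has a new six-membered ring of C1, C5, O6, C9, O7 and C4. In it C9 is a methylene between two oxygens, C4 is a carbonyl carbon bearing O7, and the ring double bond joins C5, with its methyl group, to C1, with its ethyl group. In this class two molecules meet at the saddle point; level, geometries and harmonic frequencies: B3LYP-D3(BJ)/def2-SVP; ideal gases, 298.15 K, 1 atm each; barriers count from the separated molecules. Three terms lead from the electronic barrier to the free energy of activation: zero-point energy, thermal enthalpy, and minus the temperature times the entropy, each as a change. The electronic barrier of this step, 2.4 kcal/mol, becomes 17.0 kcal/mol in free energy: the correction amounts to +14.6 kcal/mol. At the saddle point the two partners travel and tumble as one body; the free motion that is lost shows in the entropy term, +13.3 kcal/mol by itself. +15.0 kcal/mol is the median correction over 86 of the class's steps, and +13.9 kcal/mol to +16.1 kcal/mol holds four in five of them; the step told here lies inside that range. On a further step of the class add 15.0 kcal/mol to the electronic barrier and keep a margin of 1.1 kcal/mol: that held in at least four of five counted steps. The rule's answer for this step is 17.4 kcal/mol, the calculated barrier 17.0 kcal/mol; they part by 0.4 kcal/mol: inside the margin.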